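In `[N-:1]=[N+:9]=[O:4].C[C:8]#[C:6]c1ccccc1F>>C[c:8]1[o:4][n:9][n:1][c:6]1-c1ccccc1F` the bonds to make are O4-C8 and N1-C6, and none has to be broken outright.

The step drawn here, read from left to right, is a 1,3-dipolar cycloaddition of nitrous oxide to an alkyne.

What does the nitrous oxide bring? It is a chain of three atoms with N9 in the middle, and N1 and O4 are its two ends. As drawn, N9-N1 and O4-N9 are both double bonds. N1 carries a formal negative charge and N9 a formal positive one.

What does the alkyne bring? Its triple bond is C8-C6. C8 carries a methyl group. C6 carries a phenyl ring, and that ring has a fluorine on the carbon next to the one bonded to C6.

Which end of the chain meets which carbon? The oxygen end, O4, bonds to the methyl-bearing C8. The nitrogen end, N1, bonds to C6, the carbon with the fluorophenyl ring.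

What stands on the product side? One molecule stands there, with a five-membered ring of C8, O4, N9, N1 and C6 in that order. The drawing of this molecule has no formal charges.

What becomes of the old multiple bonds? With the ring written in alternating single and double bonds, O4-N9 drops to a single bond. C8-C6, triple in the alkyne, drops to a double bond.

Both reaction energies are taken between the separate, relaxed molecules of the two sides, the reactant side's energy being taken off the product side's; the class is one in which two molecules become one; the level is B3LYP-D3(BJ)/def2-SVP in the gas phase, for geometries and harmonic frequencies too; each species counts as an ideal gas at 1 atm, 298.15 K.

The electronic reaction energy of this step, -42.0 kcal/mol, becomes -26.8 kcal/mol in free energy: the correction amounts to +15.2 kcal/mol.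

+13.3 kcal/mol is the entropy term by itself: two freely moving molecules have become one, which trades translation and rotation for vibration; the rest of the correction, +1.9 kcal/mol, is zero-point energy and thermal enthalpy.

Over 22,021 computed steps of every class in which two molecules become one (up to 28 non-hydrogen atoms), the corrections centre on a median of +18.1 kcal/mol, with four in five between +16.1 kcal/mol and +19.7 kcal/mol; without a class to go by, the estimate is the electronic reaction energy plus 18.1 kcal/mol, give or take 2.0 kcal/mol. That count is mostly of cycloadditions, though, and a whole class of any kind can lie outside its margin, often at about 15 kcal/mol.

+15.6 kcal/mol is the median correction of 56 counted steps of this one class; four in five of them lie from +14.5 kcal/mol to +16.6 kcal/mol; this step's own correction lies inside that range.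

The finer rule puts the reaction energy in free energy of a further step of the class at its electronic reaction energy plus 15.6 kcal/mol, margin 1.1 kcal/mol, that range's farthest reach from its median; the two margins come from how far the corrections scatter; the error of the level itself is in neither.

Worked on this step, the rule by the count of molecules gives -23.9 kcal/mol; computed: -26.8 kcal/mol; 2.9 kcal/mol apart, outside the count's margin of 2.0 kcal/mol.

With the class known, -42.0 kcal/mol plus 15.6 kcal/mol comes to -26.4 kcal/mol, which leaves 0.4 kcal/mol to the computed -26.8 kcal/mol, inside the class's margin of 1.1 kcal/mol; the nearer estimate is the class's.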